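What happens to the atoms of this step, and what margin should I keep on a further step of its class?

Begin with the groups on the reacting atoms, which the drawing gives directly: `COC(=O)[N-:9][N+:7](C)=[CH2:1].Fc1ccc([C:4]#[CH:3])cc1>>COC(=O)[N:9]1[N:7](C)[CH2:1][C:4](c2ccc(F)cc2)=[CH:3]1`. The step drawn here, read from left to right, is a 1,3-dipolar cycloaddition of an azomethine imine to an alkyne. The azomethine imine has a chain of three atoms, C1, N7 and N9. C1 is a methylene end with two hydrogens, double-bonded to N7. N7 carries a methyl group and the formal positive charge. N9, bonded to N7, carries the formal negative charge and a methoxycarbonyl group, whose carbonyl carbon is attached directly to N9. The alkyne has two reacting carbons joined by a triple bond: C3 is the terminal one and bears a hydrogen, while C4 bears a benzene ring with a fluorine para to the alkyne.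

On the product side stands one neutral molecule, in which neither nitrogen has a formal charge. Its ring has five members: two neighbouring nitrogens and three carbons. Two bonds are new. C1-C4 forms between the methylene end and the aryl-bearing alkyne carbon. N9-C3 forms between the acylated nitrogen and the hydrogen-bearing alkyne carbon. C1-N7 drops to a single bond. C4-C3, triple in the alkyne, drops to a double bond. No pair of bonded atoms comes apart.

One set of geometries, optimised at B3LYP-D3(BJ)/def2-SVP, serves both levels; the energies are electronic, in the gas phase; by reaction energy is meant the difference between the separate, relaxed molecules of the two sides. The reaction energy of this step is -64.1 kcal/mol at M06-2X/def2-TZVP, -67.2 kcal/mol at ωB97M-V/def2-TZVP; that is a shift of -3.1 kcal/mol. Over 137 counted steps of this class, the shift has a median of -3.2 kcal/mol, eight of ten from -4.0 kcal/mol to -2.5 kcal/mol; this step is among those counted and lies inside that span. With a further step of this class in hand, the reaction energy at ωB97M-V/def2-TZVP is estimated as the one at M06-2X/def2-TZVP less 3.2 kcal/mol, usually to within 0.8 kcal/mol, that span's farthest reach from its median; the margin is on the shift between the two levels alone, not on how accurate either level is. On this step: -64.1 kcal/mol less 3.2 kcal/mol gives -67.3 kcal/mol; the value computed at ωB97M-V/def2-TZVP is -67.2 kcal/mol, 0.1 kcal/mol away, inside the margin.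

How often such an estimate holds was counted on some computed cases of the class; for further cases it may hold less often.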